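Question: how high is the barrier of the step below, and how does that number depend on the way it is counted?

The reaction as drawn is `Fc1ccccc1[C:1]#[N+:6][O-:9].CC(=O)[C:2]#[CH:8]>>CC(=O)[c:2]1[o:9][n:6][c:1](-c2ccccc2F)[cH:8]1`. C1 carries a fluorophenyl ring and is triply bonded to N6, which bears a positive formal charge and is joined to O9, which bears a negative one. On the other partner, C2 carries an acetyl group, C8 carries a hydrogen, and a triple bond joins the two. Two bonds form, C1-C8 and O9-C2. The product carries a five-membered ring, with the acetyl group on C2 and the fluorophenyl ring on C1.

The step drawn here, read from left to right, is a 1,3-dipolar cycloaddition of a nitrile oxide to an alkyne.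

From the structures one would expect the acetyl group to bring the barrier below that of a simple alkyne, because the conjugated ketone should lower the empty orbital of the alkyne. The forecaster expected a slight stabilisation of the reactant by the aryl ring and some loss of conjugation in the transition state. The forecaster reasoned that the two new sigma bonds would make the step strongly exothermic. It expected the new ring to add stabilisation. It expected the acetyl group to lose conjugation with the alkyne and to regain some with the new ring.

Here the level is ωB97M-V/def2-TZVP//B3LYP-D3(BJ)/def2-SVP in the gas phase, energies are told in electronic energy and a barrier is measured from the separated molecules, save where something else is named. For the saddle point of this step, the calculation gives an 11.9 kcal/mol barrier at ωB97M-V/def2-TZVP//B3LYP-D3(BJ)/def2-SVP in the gas phase, in electronic energy, above the separated molecules. The blind forecast of 12.0 kcal/mol for the barrier in electronic energy above the separated molecules at ωB97M-V/def2-TZVP//B3LYP-D3(BJ)/def2-SVP in the gas phase lies 0.1 kcal/mol over the calculated value and counts as a hit.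

The next kind of energy brings in the vibrations, and here the step shows a 12.4 kcal/mol barrier at ωB97M-V/def2-TZVP//B3LYP-D3(BJ)/def2-SVP in the gas phase, in electronic energy with zero-point energy, above the separated molecules. The enthalpy of activation is the difference in heat content between the transition state and the reactants: electronic energy plus zero-point and thermal energy plus the pressure-volume term. For this step the climb comes out as a 12.1 kcal/mol barrier at ωB97M-V/def2-TZVP//B3LYP-D3(BJ)/def2-SVP in the gas phase, in enthalpy, above the separated molecules. Free energy comes next, with a 24.5 kcal/mol barrier at ωB97M-V/def2-TZVP//B3LYP-D3(BJ)/def2-SVP in the gas phase, in free energy (harmonic, 1 atm), above the separated molecules. At B3LYP-D3(BJ)/def2-SVP in the gas phase, free energy (harmonic, 1 atm) in place of electronic energy raises the barrier, counted from the separated molecules, by 12.6 kcal/mol. A different treatment of the soft vibrations yields a 25.6 kcal/mol barrier at ωB97M-V/def2-TZVP//B3LYP-D3(BJ)/def2-SVP in the gas phase, in free energy (low modes after Grimme, 1 atm), above the separated molecules. A change of standard state yields a 22.6 kcal/mol barrier at ωB97M-V/def2-TZVP//B3LYP-D3(BJ)/def2-SVP in the gas phase, in free energy (harmonic, 1 M), above the separated molecules. Both changes at once yield a 23.7 kcal/mol barrier at ωB97M-V/def2-TZVP//B3LYP-D3(BJ)/def2-SVP in the gas phase, in free energy (low modes after Grimme, 1 M), above the separated molecules.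

The count can also start from the complex that the two partners form, the minimum at the reactant end of the path. From this zero the saddle point stands at an 18.9 kcal/mol barrier at ωB97M-V/def2-TZVP//B3LYP-D3(BJ)/def2-SVP in the gas phase, in electronic energy, above the complex of the two partners. The free-energy counterpart is a 20.9 kcal/mol barrier at ωB97M-V/def2-TZVP//B3LYP-D3(BJ)/def2-SVP in the gas phase, in free energy (harmonic, 1 atm), above the complex of the two partners. Counted from the complex of the two partners the barrier in electronic energy at B3LYP-D3(BJ)/def2-SVP in the gas phase is 9.6 kcal/mol higher than counted from the separated molecules. Keep basis-set superposition in mind: with a double-zeta basis, partners that sit close use each other's basis functions, so the complex and the saddle point both come out a few kcal/mol too low relative to the separated molecules.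

The step leads to `CC(=O)c1cc(-c2ccccc2F)no1`. The calculation reports a -86.4 kcal/mol reaction energy at ωB97M-V/def2-TZVP//B3LYP-D3(BJ)/def2-SVP in the gas phase, in electronic energy, between the separate, relaxed molecules of the two sides. The blind forecast of -66.0 kcal/mol for the reaction energy in electronic energy between the separate, relaxed molecules of the two sides at ωB97M-V/def2-TZVP//B3LYP-D3(BJ)/def2-SVP in the gas phase lies 20.4 kcal/mol over the calculated value. The path has a -78.9 kcal/mol reaction energy at ωB97M-V/def2-TZVP//B3LYP-D3(BJ)/def2-SVP in the gas phase, in electronic energy, between the minima at the two ends of the path. Its ends also show a -73.0 kcal/mol reaction energy at B3LYP-D3(BJ)/def2-SVP in the gas phase, in electronic energy, between the minima at the two ends of the path.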